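`O=C1CC[N+:2](=[CH2:8])[N-:4]1.CCC[CH:7]=[CH2:9]`

We have to make C8-C9 and N4-C7 in `O=C1CC[N+:2](=[CH2:8])[N-:4]1.CCC[CH:7]=[CH2:9]>>CCC[C@H:7]1[N:4]2C(=O)CC[N:2]2[CH2:8][CH2:9]1`. Two bonds form, then, and nothing in the drawing breaks outright, while C8-N2 drops to a single bond and C9-C7 drops to a single bond. The step drawn here, read from left to right, is a 1,3-dipolar cycloaddition of an azomethine imine to an alkene.

Let us take the structures slowly, as they stand on the board. The molecule `[CH2:8]=[N+:2]1CCC(=O)[N-:4]1` is a five-membered ring with a carbonyl group in it. In that ring N2 carries the positive formal charge and a double bond to the methylene carbon C8, and its neighbour N4 carries the negative formal charge and is bonded to the carbonyl carbon. The other molecule, `[CH2:9]=[CH:7]CCC`, has a terminal double bond: C7 bears the propyl group and C9 is the methylene end. Reading the labels across the arrow, C8 is joined to C9 and N4 is joined to C7. The product `CCC[C@@H:7]1[CH2:9][CH2:8][N:2]2CCC(=O)[N:4]12` holds two five-membered rings that share a nitrogen-nitrogen bond. One of them is the original ring, and the new one runs through C7, N4, N2, C8 and C9.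

We now walk the path from the reactant end to the product end. What follows is electronic energy at B3LYP-D3(BJ)/def2-SVP in the gas phase, with each barrier counted from the complex of the two partners, wherever nothing else is named. By bond order is meant the Wiberg bond order in the IAO basis. Our eyes go to the pairs C8 with C9 and N4 with C7: the point at 3% of the stretch of the path in which the bonds change has an electronic energy at B3LYP-D3(BJ)/def2-SVP in the gas phase of 3.7 kcal/mol above the complex of the two partners, with 2.80 Å for C8-C9 (bond order 0.06), 2.67 Å for N4-C7 (0.05).

The transition state in the calculation has the exo shape, with propyl as the reference group on the alkene. Where on the path does the transition state lie? The transition state is reached at 43% of the stretch of the path in which the bonds change. How far have the two forming bonds come at that point? At the transition state the two forming bonds stand, on average, at 33% of their change in bond order; under 40% counts as early and over 60% as late, so it is early; the per cent of the stretch measures something else, the place on the way. Along the path the bonds change in one stage.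

How high does the climb go? The climb comes out as a 10.5 kcal/mol barrier at B3LYP-D3(BJ)/def2-SVP in the gas phase, in electronic energy, above the complex of the two partners. Beside it stands a 14.0 kcal/mol barrier at ωB97M-V/def2-TZVP//B3LYP-D3(BJ)/def2-SVP in the gas phase, in electronic energy, above the complex of the two partners.

Back on the path, we turn again to C8-C9 and N4-C7: the point at 98% of the stretch of the path in which the bonds change has an electronic energy at B3LYP-D3(BJ)/def2-SVP in the gas phase of 23.7 kcal/mol below the complex of the two partners, with 1.56 Å for C8-C9 (bond order 0.98), 1.61 Å for N4-C7 (0.88). The point at 98% of that stretch is not the path's end: its energy stands 12.0 kcal/mol above the minimum at the product end of the path. The whole step carries a -35.7 kcal/mol reaction energy at B3LYP-D3(BJ)/def2-SVP in the gas phase, in electronic energy, between the minima at the two ends of the path.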